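Start with what sits on the reacting atoms. In `CC[C:5](C)=[N+:1]=[N-:7]` the diazo carbon C5 carries an ethyl and a methyl group, and the nitrogen chain runs from C5 through N1 to the terminal N7. In `C[C:6]#[C:2]CO` the alkyne is internal, with a methyl group on C6 and a hydroxymethyl group on C2. Two bonds form, C5-C6 and N7-C2, and the reacting atoms make a ring of five atoms at the transition state. The product `CC[C@@:5]1(C)[N:1]=[N:7][C:2](CO)=[C:6]1C` has C5 as a ring carbon bearing four different neighbours.

The forecaster reasoned that the two alkyl groups on C5 push electron density onto that carbon and make the diazo compound the nucleophilic partner. The alkyne was thought to be a mediocre partner, since neither of its substituents should pull electron density strongly. It reasoned that an internal alkyne would react less readily than a terminal one. From this the forecaster expected a middling barrier. For the reaction energy the forecaster argued that trading the triple bond and the cumulated diazo unit for two new single bonds should release a good deal of energy. It thought that the quaternary carbon of the product would take some of that release back.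

Before any energy, the convention: what follows is electronic energy at ωB97M-V/def2-TZVP on geometries from B3LYP-D3(BJ)/def2-SVP in the gas phase wherever nothing else is named, with each barrier counted from the separated molecules. For the climb to the saddle point the calculation finds a barrier in electronic energy above the separated molecules at ωB97M-V/def2-TZVP//B3LYP-D3(BJ)/def2-SVP in the gas phase that comes to 12.0 kcal/mol. On the height of that climb, the blind forecast of 19.0 kcal/mol for the barrier in electronic energy above the separated molecules at ωB97M-V/def2-TZVP//B3LYP-D3(BJ)/def2-SVP in the gas phase was 7.0 kcal/mol too high. The other side of the hill is described by a reaction energy in electronic energy between the separate, relaxed molecules of the two sides at ωB97M-V/def2-TZVP//B3LYP-D3(BJ)/def2-SVP in the gas phase that comes to -62.1 kcal/mol. The blind forecast of -41.0 kcal/mol for the reaction energy in electronic energy between the separate, relaxed molecules of the two sides at ωB97M-V/def2-TZVP//B3LYP-D3(BJ)/def2-SVP in the gas phase was 21.1 kcal/mol too high.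

That one saddle point can be quoted in other kinds of energy. With the vibrations counted at rest, going from electronic energy to electronic energy with zero-point energy at B3LYP-D3(BJ)/def2-SVP in the gas phase raises the barrier, counted from the separated molecules, by 1.4 kcal/mol. The enthalpy of activation is the heat content of the transition state minus that of the starting materials, thermal energy of motion included. For this step, going from electronic energy to enthalpy at B3LYP-D3(BJ)/def2-SVP in the gas phase moves the barrier, counted from the separated molecules, by 0.6 kcal/mol, which counts as about the same. The next kind is free energy, where going from electronic energy to free energy (harmonic, 1 atm) at B3LYP-D3(BJ)/def2-SVP in the gas phase raises the barrier, counted from the separated molecules, by 15.8 kcal/mol. With the low modes treated after Grimme and the standard state changed, the same saddle point has a barrier in free energy (low modes after Grimme, 1 M) above the separated molecules at ωB97M-V/def2-TZVP//B3LYP-D3(BJ)/def2-SVP in the gas phase that comes to 25.7 kcal/mol.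

The remaining question is from where to count. The two partners can settle into a complex ahead of the ring closure, and from that starting point one gets a barrier in electronic energy above the complex of the two partners at ωB97M-V/def2-TZVP//B3LYP-D3(BJ)/def2-SVP in the gas phase that comes to 18.8 kcal/mol.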